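`[H]/[C-:9]=[N+:7](\N)C(=C)C.C=[CH2:3]`

Two bonds form in this reaction and one breaks. C9-H3 forms, C9-C3 forms, and C3-H3 breaks. Which other reactions change the same bonds, and how far can they tell us the height of this barrier ahead of a calculation on the case itself?

The structures come first. One reactant is `[H]/[C-:9]=[N+:7](\N)C(=C)C`, in which C9 carries a formal negative charge and a hydrogen atom and is drawn with a double bond to N7. N7 carries the formal positive charge, an amino group and an isopropenyl group. The other reactant is ethene, `C=[CH2:3]`, from which C3 and its hydrogen H3 take part. The product is `C=C(C)[N:7](N)[CH2:9][CH:3]=C`. Read from the drawings, C9 inserts into the bond from C3 to H3: the hydrogen and the vinyl carbon both end on C9, the formal charges on C9 and N7 are gone, and the remaining double bond of ethene is kept as drawn. Three of the four named atoms, C9, C3 and H3, make up a ring at the transition state, and N7 lies outside it.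

What joins this case to others?

What makes these reactions one class: C9-H3 and C9-C3 form, C3-H3 breaks, and C9-N7 changes its bond order; two reactant molecules; the RGD1 data set, computed anew at B3LYP-D3(BJ)/def2-SVP. Nothing else is shared by rule. The numbers of the class are counted over 36 of the reactions of this class from the RGD1 data set that we have computed anew, each with a path of our own that joins its two ends.

How close does such a card come when it is asked about its own members? The test is to take the median of the others as the estimate, and the result is a mean absolute error of 5.3 kcal/mol for the card's own estimate of the barrier in electronic energy (the median of the other members), each member left out in turn. As a count of the near hits, for 33% of the members the left-out estimate lies within two kcal/mol of the calculated barrier.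

A convention is needed at this point: energies are given in electronic energy at ωB97M-V/def2-TZVP//B3LYP-D3(BJ)/def2-SVP in the gas phase, unless something else is named, and a barrier is counted from the complex of the two partners. The anchor is a median barrier of the class of 29.7 kcal/mol in electronic energy above the complex of the two partners. The spread around it is marked by a 10th-percentile barrier of the class of 23.3 kcal/mol and by a 90th-percentile barrier of the class of 39.7 kcal/mol.

What does the card say for the reaction at hand? Here the class card's estimate of 29.8 kcal/mol for the barrier in electronic energy above the complex of the two partners at ωB97M-V/def2-TZVP//B3LYP-D3(BJ)/def2-SVP in the gas phase, made without this reaction, came out 0.7 kcal/mol too high. The number is a statistic of the neighbours and carries nothing specific to the isopropenyl or amino group on N7.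

The path located for this reaction itself has a barrier of 29.1 kcal/mol in electronic energy above the complex of the two partners at ωB97M-V/def2-TZVP//B3LYP-D3(BJ)/def2-SVP in the gas phase. Beyond the saddle point it ends with a reaction energy of -54.1 kcal/mol in electronic energy between the minima at the two ends of the path at ωB97M-V/def2-TZVP//B3LYP-D3(BJ)/def2-SVP in the gas phase. As to where along the path the saddle point lies, the transition state is central.

The lengths remain. How long is the new carbon-carbon contact at the saddle points of the neighbours? The card has a median C9-C3 length of 2.30 Å at the transition states of the class and a 10th-percentile C9-C3 length of 2.20 Å. The optimised saddle point of this reaction shows lengths of 1.22 Å for C9-H3 and 2.22 Å for C9-C3 and 1.40 Å for C3-H3 at the transition state. For the new bond to hydrogen, the class card's estimate of 1.22 Å for C9-H3 at the transition state, made without this reaction, came out exactly right. For the carbon-carbon bond, the class card's estimate of 2.30 Å for C9-C3 at the transition state, made without this reaction, came out 0.08 Å too long. For the bond that is given up, the class card's estimate of 1.45 Å for C3-H3 at the transition state, made without this reaction, came out 0.05 Å too long. How do the lengths translate into progress of the bonds? In what comes next, by bond order is meant the Wiberg bond order in the IAO basis, at B3LYP-D3(BJ)/def2-SVP. On that scale, at the transition state, C3-H3 is further along than C9-C3.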